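Here is the problem on the board: `C=[C:1](C)[CH:7]=O.[H]/N=C(\C)[NH2:3]>>[H]/N=C(\C)[NH:3][CH:7]=O.C=[CH:1]C`. How high is the barrier, and what kind of transition state do we have, nearer one side or the other? We want the answer in the following convention. The RGD1 data set reports no path followed from this saddle point at a DFT level; it assigned the saddle point to this reaction with a trained classifier. The saddle point and the energies are the set's: electronic energies at B3LYP-D3/TZVP in the gas phase, each side as the set optimised it, each molecule on its own. Ours, at B3LYP-D3(BJ)/def2-SVP on the set's geometries, are the bond orders (Wiberg, IAO basis) and the IAO charges.

We read the structures. In `C=[C:1](C)[CH:7]=O` the formyl carbon C7 is bonded to the substituted alkene carbon C1. In `[H]/N=C(\C)[NH2:3]` the amino nitrogen N3 carries H3. In the products, C7 sits on N3 in `[H]/N=C(\C)[NH:3][CH:7]=O`, and the former H3 sits on C1 in `C=[CH:1]C`. So four bonds change. N3-C7 forms and H3-C1 forms. N3-H3 breaks and C1-C7 breaks. The four reacting atoms close a ring of four atoms at the transition state.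

What does that ring look like? The optimised saddle point has lengths of 1.33 Å for H3-C1 and 1.83 Å for N3-C7 and 1.36 Å for N3-H3 and 1.93 Å for C1-C7 at the transition state.

How far have the two new bonds come? In bond-order terms, N3-C7 has made 45% of its change in bond order, and H3-C1 has made 42% of its change in bond order; N3-C7 and H3-C1 are about equally far along at the transition state. And the two bonds that break? Here N3-H3 has made 61% of its change in bond order at the transition state, and C1-C7 has made 55% of its change in bond order.

Do the four changes go evenly? We get a synchronicity of 0.91 at the transition state, and on average the four forming and breaking bonds stand at 51% of their change in bond order at the transition state. Where does that place the transition state? By the calculation, the saddle point is central.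

Now, how high is the climb? The computed result is a barrier of 67.9 kcal/mol above the separate reactants. How do the two sides compare in energy? The products come with a reaction energy of -4.8 kcal/mol. For the way back we have a reverse barrier above the separate products that comes to 72.6 kcal/mol.

Answer: a barrier of 67.9 kcal/mol above the separate reactants at B3LYP-D3/TZVP; a central transition state.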